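Which groups sit at the reacting atoms? The reactant `[H]/N=C/CC(O)CN` has an imine group at one end of its chain, an amino group at the other and a hydroxyl-bearing carbon between them, and the step as drawn is `[H]/[N:1]=[CH:3]/C[CH:4](O)[CH2:8][NH2:7]>>O[CH:4]1C[CH:3]1[NH2:1].[NH:7]=[CH2:8]`.

A class here gathers steps in which the same bonds change; in this step a carbon-carbon bond forms, a hydrogen-nitrogen bond forms, a carbon-carbon bond breaks, a hydrogen-nitrogen bond breaks, a carbon-nitrogen single bond becomes a double bond and a carbon-nitrogen double bond becomes a single bond; its fellow members are steps that start from one molecule, from two public data sets, recomputed here. For the class it counts which bonds change and which of them share an atom, nothing else in the molecule; no member has more than 10 non-hydrogen atoms.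

What does each reacting atom bear in the reactant? N1 bears one hydrogen and is double-bonded to C3. C3 bears one hydrogen and an unlabelled methylene group, which links it to C4. C4 bears the hydroxyl group and one hydrogen and is bonded to C8. C8 is a methylene carbon bonded to N7, and N7 is an amino nitrogen carrying H7 and one further hydrogen.

Which bonds change between these atoms? C4-C3 forms, and C4-C8 breaks. N7-H7 breaks, and N1-H7 forms. C8-N7 rises to a double bond, and C3-N1 drops to a single bond.

What is new in the products? The step gives two molecules. One is `[NH2:1][CH:3]1C[CH:4]1O`, with a new ring of three carbons, in which C4 bears the hydroxyl group and C3 bears an amino group of N1 and the former H7. The other is `[CH2:8]=[NH:7]`, with a new double bond between C8 and N7.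

The two barriers told here count from the minimum at the reactant end of the path; in this class one molecule passes through the saddle point; all at B3LYP-D3(BJ)/def2-SVP in the gas phase, the geometries and harmonic frequencies too. The energy that vibrations keep at absolute zero, the zero-point energy, differs between starting point and saddle point: that difference is added to the electronic barrier. In electronic energy the barrier is 73.4 kcal/mol, with zero-point energy 69.1 kcal/mol: this step's correction comes to -4.3 kcal/mol. Counted over 39 of the class's steps, the correction has a median of -3.5 kcal/mol; the middle four fifths reach from -4.8 kcal/mol to -2.6 kcal/mol; the step told here lies inside that range. For a further step of the class: its electronic barrier less 3.5 kcal/mol, margin 1.3 kcal/mol: enough in at least four of five counted steps. 73.4 kcal/mol less 3.5 kcal/mol leaves 69.9 kcal/mol; computed: 69.1 kcal/mol; the gap, 0.8 kcal/mol, lies inside the margin. On the same geometries the more reliable ωB97M-V/def2-TZVP gives this step an electronic barrier of 82.3 kcal/mol.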